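`C[Si](C)(C)[C@H:8]1[CH:9]=[CH:7][O:6]1>>C[Si](C)(C)/[CH:8]=[CH:9]/[CH:7]=[O:6]`

`Fc1ccc([C@H:8]2[CH:9]=[CH:7][O:6]2)cc1>>Fc1ccc(/[CH:8]=[CH:9]/[CH:7]=[O:6])cc1`

Read from left to right, both reactions drawn here are of one class: each is a four-electron ring opening of a 2H-oxete.

What stays the same in both reactions is the starting ring, a four-membered ring of one oxygen and three carbons. Its oxygen is O6; next to it stands C7, which is joined to C9 by the ring's double bond, and C9 is joined to C8, the saturated ring carbon, which carries one hydrogen and closes the ring to O6. In both reactions the bond that breaks is O6-C8, and no bond forms. As drawn, C9-C8 rises to a double bond, O6-C7 rises to a double bond, and C7-C9 drops to a single bond. The one group that is changed stands on C8, an atom that loses a bond in the reaction. In the trimethylsilyl member it is bonded to C8 through silicon; in the 4-fluorophenyl member it is a benzene ring with fluorine para to the ring carbon bonded to C8. The products are open-chain unsaturated aldehydes: C7 is the aldehyde carbon, O6 its oxygen, and C8 the alkene carbon that bears the changed group.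

At 1.0 kcal/mol or less a gap counts as too close to call; both levels use one set of geometries, optimised at B3LYP-D3(BJ)/def2-SVP; all barriers here are electronic energies in the gas phase; a barrier means, for both members, the height above the reactant at its lowest located minimum.

At B3LYP/def2-SVP one finds a barrier of 25.5 kcal/mol for the trimethylsilyl member and of 15.9 kcal/mol for the 4-fluorophenyl member; the gap is 9.6 kcal/mol, and the lower barrier is the 4-fluorophenyl member's.

The trimethylsilyl member comes to a barrier of 25.4 kcal/mol at B3LYP-D3(BJ)/def2-SVP, the 4-fluorophenyl member to one of 15.9 kcal/mol, a gap of 9.5 kcal/mol with the 4-fluorophenyl member as the lower.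

Going from B3LYP/def2-SVP to B3LYP-D3(BJ)/def2-SVP, the barrier of the trimethylsilyl member moves by -0.1 kcal/mol, that of the 4-fluorophenyl member by 0.0 kcal/mol; taken as the 4-fluorophenyl member's barrier less the trimethylsilyl member's, the gap is -9.6 kcal/mol at B3LYP/def2-SVP and -9.5 kcal/mol at B3LYP-D3(BJ)/def2-SVP, a move of 0.1 kcal/mol.

For the 368 pairs counted in this class, which 264 reactions make up, a gap moves by 0.2 kcal/mol in the median where a barrier moves by 0.5 kcal/mol (sizes alone), and by 0.4 kcal/mol or less in eight pairs of ten; among the 294 pairs with a called gap at B3LYP/def2-SVP the order is the same at B3LYP-D3(BJ)/def2-SVP for 290, the other way round for none and too close to call for 4; this pair is among those counted.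

As for a further pair of this class, the gap at B3LYP-D3(BJ)/def2-SVP is usually found within 0.4 kcal/mol of the gap at B3LYP/def2-SVP; the barriers themselves move at least twice as far: 0.5 kcal/mol in the median against 0.2 kcal/mol; how true either level is lies outside these numbers.

Worked on this pair: a move of 0.1 kcal/mol, within the allowance of 0.4 kcal/mol; the pair's order holds: the 4-fluorophenyl member has the lower barrier at B3LYP/def2-SVP and at B3LYP-D3(BJ)/def2-SVP.

How often such an estimate holds was counted on some computed cases of the class; for further cases it may hold less often.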